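`C[C@:3]12[C@@H](C(F)(F)F)[C@H]([N+](=O)[O-])[C@H:2]([CH:6]=[N:1]1)[N:9]=[N:7]2`

The bonds made and broken at C3, C2, N1, C6, N7 and N9 are those of the reaction as drawn: `C[C@:3]12[C@@H](C(F)(F)F)[C@H]([N+](=O)[O-])[C@H:2]([CH:6]=[N:1]1)[N:9]=[N:7]2>>C[C:3]1=[N:1][CH:6]=[CH:2][C@@H]([N+](=O)[O-])[C@@H]1C(F)(F)F.[N:9]#[N:7]`. The step drawn here, read from left to right, is a retro-Diels-Alder loss of dinitrogen from the bicyclic adduct of an azine and an alkene. The reactant `C[C@:3]12[N:1]=[CH:6][C@H:2]([N:9]=[N:7]1)[C@@H]([N+](=O)[O-])[C@@H]2C(F)(F)F` has C3 and C2 as bridgeheads, linked by three bridges of two atoms each: N1 and C6, joined by a double bond; N7 and N9, joined by a double bond; and two saturated carbons, one bearing the trifluoromethyl group and the other the nitro group. C3 carries the methyl group and is bonded to N1, N7 and the carbon with the trifluoromethyl group. C2 carries a hydrogen and is bonded to C6, N9 and the carbon with the nitro group. C6 carries a hydrogen as well. C3-N7 breaks and N9-C2 breaks. No bond forms between atoms that are unbonded in the reactant. The bridge of N7 and N9 leaves as a molecule of its own, dinitrogen, `[N:9]#[N:7]`, in which N7-N9 rises to a triple bond. The other product, `C[C:3]1=[N:1][CH:6]=[CH:2][C@@H]([N+](=O)[O-])[C@@H]1C(F)(F)F`, is a single six-membered ring made up of N1, C3, the two saturated carbons, C2 and C6. Within this ring C3-N1 rises to a double bond, C2-C6 rises to a double bond and C6-N1 drops to a single bond, which stands between the two double bonds. Both levels are run on one set of geometries, from B3LYP-D3(BJ)/def2-SVP; by reaction energy is meant the difference between the separate, relaxed molecules of the two sides; the energies are electronic, in the gas phase. From B3LYP/def2-SVP to B3LYP-D3(BJ)/def2-SVP this step's reaction energy goes from -41.2 kcal/mol to -35.4 kcal/mol: the reaction energy shifts by +5.8 kcal/mol. Over 538 counted steps of this class, the same change of level shifts the reaction energy by +5.4 kcal/mol in the median, by +4.8 kcal/mol to +5.9 kcal/mol in eight of ten; this step is among those counted and lies inside that span. With a further step of this class in hand, the estimate of the reaction energy at B3LYP-D3(BJ)/def2-SVP is the value at B3LYP/def2-SVP plus 5.4 kcal/mol, allowing 0.6 kcal/mol, that span's farthest reach from its median; it is the shift's spread that the margin measures: how near either level comes to the true value is another matter. This step by the rule: -41.2 kcal/mol plus 5.4 kcal/mol comes to -35.8 kcal/mol; the calculation at B3LYP-D3(BJ)/def2-SVP has -35.4 kcal/mol, 0.4 kcal/mol away, inside the margin.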